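The question is which bonds change in the step `C/[CH:2]=[C:7](/C)N.C[CH2:4][C:9](=O)O>>C[CH:2]([C:9](=O)O)[C:7](C)(N)[CH2:4]C`, between which labelled atoms, and what barrier the calculation gives for it at two levels of theory. The enamine `C/[CH:2]=[C:7](/C)N` holds one carbon-carbon double bond, C7-C2. C7 carries an amino group and a methyl group, and C2 carries a methyl group and one hydrogen. The second molecule, `C[CH2:4][C:9](=O)O`, is propanoic acid. Its C9 is the carboxyl carbon, with a carbonyl oxygen and a hydroxyl group, and its C4 is the methylene carbon attached to C9, carrying a methyl group and two hydrogens. Neither molecule has a ring or a formal charge as drawn. A class means here the same pattern of bonds that form, break or change their order, between the same elements; its members are steps of two public data sets, computed anew.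

The answer starts in the acid, where the single bond between the methylene carbon and the carboxyl carbon is cut: C4-C9 breaks. The two carbons released by that cut end up on the two carbons of the double bond. C4-C7 forms, joining the methylene carbon to the carbon that holds the amino group. C9-C2 forms, joining the carboxyl carbon to the carbon that holds the hydrogen. C7-C2 drops to a single bond. Two bonds form and one breaks, all three between carbon atoms, and as drawn no bond to oxygen, nitrogen or hydrogen changes. At the saddle point the reacting atoms C2, C7, C4 and C9 form a ring of four atoms. The product `C[CH:2]([C:9](=O)O)[C:7](C)(N)[CH2:4]C` has the new bonds C4-C7 and C9-C2: C7 now bears the amino group, its methyl group, an ethyl group and C2, and C2 bears the carboxyl group, its methyl group, one hydrogen and C7.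

Counted from the separated molecules: electronic energies, gas phase, geometries from B3LYP-D3(BJ)/def2-SVP throughout. Between B3LYP/def2-SVP and B3LYP-D3(BJ)/def2-SVP this step's barrier moves by -9.6 kcal/mol: from 66.7 kcal/mol to 57.1 kcal/mol. Of its class 189 steps are computed alike: for them that move has a median of -7.1 kcal/mol, and eight of ten lie between -8.6 kcal/mol and -5.6 kcal/mol: this step lies under the lower end of that span. A next step of this class computed alike: its barrier at B3LYP/def2-SVP plus the class's median, give or take 1.5 kcal/mol, is what to expect at B3LYP-D3(BJ)/def2-SVP: it held in eight of ten or more of these steps. This step's own sum, 59.6 kcal/mol, misses its barrier at B3LYP-D3(BJ)/def2-SVP by 2.5 kcal/mol: more than the allowance; with nothing added the two barriers lie 9.6 kcal/mol apart; this step is itself among the 189 steps counted.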